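`[BH3-:8][NH3+:9].COC/[CH:4]=[N:1]/c1ccccc1>>[BH2:8][NH2:9].COC[CH2:4][NH:1]c1ccccc1`

`[BH3-:8][NH3+:9].c1ccc(/[N:1]=[CH:4]/C2CC2)cc1>>[BH2:8][NH2:9].c1ccc([NH:1][CH2:4]C2CC2)cc1`

The two reactions shown share their class: either one, taken from left to right as drawn, is a transfer of two hydrogens from an amine borane to an imine.

Both reactions have the same amine borane on the left-hand side, with B8 bonded to N9, H8 on B8 and H9 on N9. Beside it stands an imine whose N1 carries a phenyl ring and is double-bonded to C4. The right-hand side of each reaction holds two molecules: an uncharged boron-nitrogen compound containing B8 and N9, each now with two hydrogens, and an amine containing N1 and C4. Two bonds are new on the right-hand side, H9-N1 and H8-C4. Two bonds are gone, H9-N9 and B8-H8. C4-N1 drops to a single bond. The formal charges on B8 and N9 are absent on the right-hand side.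

The one group changed is the substituent on C4. In the methoxymethyl member it is a methoxymethyl group, joined to C4 through its methylene carbon, which bears the oxygen and its methyl group. In the cyclopropyl member it is a cyclopropyl group, a three-membered carbon ring joined to C4 through one ring carbon. On the left-hand side this group stands directly on the double-bonded C4, next to N1. On the right-hand side it stands on that C4, now bearing the former H8.

The reaction energies compared come from the single level B3LYP-D3(BJ)/def2-SVP, for the gas phase; the four numbers rest on the structures optimised at B3LYP-D3(BJ)/def2-SVP, on which the harmonic frequencies are computed at the same level; two reaction energies within 1.0 kcal/mol of each other are too close to call; otherwise the more negative one is named as the lower; for both members the reaction energy is taken between the separate, relaxed molecules of the two sides, right-hand side less left-hand side; the conditions behind a free energy are an ideal gas at 1 atm for each molecule, and 298.15 K.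

Taken in electronic energy, the reaction energy is -33.8 kcal/mol in the methoxymethyl member's case and -28.6 kcal/mol in the cyclopropyl member's; the methoxymethyl member's reaction energy is the lower of the two, by 5.2 kcal/mol.

In free energy, -31.9 kcal/mol is computed as the reaction energy of the methoxymethyl member, -26.9 kcal/mol as that of the cyclopropyl member: a difference of 5.0 kcal/mol, and the methoxymethyl member lies lower.

Run the cyclopropyl member's reaction forwards and the methoxymethyl member's backwards, on paper: the energy of that exchange is the cyclopropyl member's reaction energy less the methoxymethyl member's.

As the kind of energy changes, the methoxymethyl member's reaction energy shifts by +1.9 kcal/mol, the cyclopropyl member's by +1.7 kcal/mol; the difference reads +5.2 kcal/mol in electronic energy and +5.0 kcal/mol in free energy and so changes by 0.2 kcal/mol.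

The count for this class covers 151 pairs built from 125 reactions: this change of the kind of energy shifts a reaction energy by 2.0 kcal/mol and the difference within a pair by 0.4 kcal/mol, median sizes; in eight pairs out of ten the difference changes by at most 0.8 kcal/mol; 95 pairs can be ranked in electronic energy, and in free energy the ranking is unchanged in 83, reversed in none and lost, as too close, in 12; this pair was itself counted.

If the pair is a new one of this class, take the difference in free energy to be its value in electronic energy: within 0.8 kcal/mol of that value eight times out of ten; of the 95 ranked pairs the ranking survives in 83; the 0.4 kcal/mol of a difference compares with 2.0 kcal/mol for a reaction energy on its own: at least double; agreement between the two settings is counted; the accuracy of the harmonic treatment is a separate matter.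

This pair: a change of 0.2 kcal/mol in the difference, within the 0.8 kcal/mol that covers eight pairs in ten; the methoxymethyl member stays the lower member, in electronic energy and in free energy.

How often such an estimate holds was counted on some computed cases of the class; for further cases it may hold less often.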